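Start with what hangs on the reacting atoms in `COC[N:8]=[N+:5]=[N-:7].COC[C:3](C)=[CH2:9]>>COC[N:8]1[N:5]=[N:7][CH2:9][C@@:3]1(C)COC`. The three-nitrogen chain carries a methoxymethyl group on N8, N5 stands in the middle, and N7 is the bare end. The alkene carries a methyl group and a methoxymethyl group on C3, and C9 is a plain methylene end. In the product N8 is joined to C3 and N7 to C9, and these two atoms, N5 and the two alkene carbons make a five-membered ring.

As drawn, from left to right, this step is a 1,3-dipolar cycloaddition of an azide to an alkene.

Two bonds form, N8-C3 and N7-C9, and N8-N5 and C3-C9 each drop to a single bond.

From these structures, what should the step cost? The forecaster judged that C3 would pay extra when it becomes a quaternary center next to the methoxymethyl group on N8. It thought the lost rotational freedom would add to the barrier as well. The forecaster reasoned that turning one carbon-carbon pi bond and one nitrogen-nitrogen pi bond into two sigma bonds and a ring should release energy. It expected the new ring and the quaternary center to give back part of that release.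

For what follows, the setting, unless another is named: electronic energy, ωB97M-V/def2-TZVP//B3LYP-D3(BJ)/def2-SVP, the gas phase, with a barrier measured from the separated molecules. The saddle point carries a barrier that comes to 20.6 kcal/mol above the separated molecules, in electronic energy at ωB97M-V/def2-TZVP//B3LYP-D3(BJ)/def2-SVP in the gas phase. On that climb, the blind forecast of 22.0 kcal/mol for the barrier in electronic energy above the separated molecules at ωB97M-V/def2-TZVP//B3LYP-D3(BJ)/def2-SVP in the gas phase was 1.4 kcal/mol too high, which counts as a hit.

A second starting point lies at the complex that the two molecules form. The same saddle point then shows a barrier that comes to 24.9 kcal/mol above the complex of the two partners, in electronic energy at ωB97M-V/def2-TZVP//B3LYP-D3(BJ)/def2-SVP in the gas phase. For the method that built the structures, counted from the complex of the two partners the barrier in electronic energy at B3LYP-D3(BJ)/def2-SVP in the gas phase is 5.4 kcal/mol higher than counted from the separated molecules. Keep basis-set superposition in mind: with a double-zeta basis, partners that sit close use each other's basis functions, so the complex and the saddle point both come out a few kcal/mol too low relative to the separated molecules.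

Now keep the structures and change the method. One set of structures, the saddle point and the minima on both sides as optimised at B3LYP-D3(BJ)/def2-SVP, gives a barrier in electronic energy above the separated molecules in the gas phase of 14.0 kcal/mol at B3LYP-D3(BJ)/def2-SVP, 17.7 kcal/mol at M06-2X/6-31G(d), 23.1 kcal/mol at M06-2X/def2-TZVP, 17.7 kcal/mol at PBE0-D3(BJ)/def2-TZVP and 20.6 kcal/mol at ωB97M-V/def2-TZVP. Taking the starting method as the reference, in electronic energy in the gas phase, the change from B3LYP-D3(BJ)/def2-SVP to M06-2X/6-31G(d)//B3LYP-D3(BJ)/def2-SVP raises the barrier, counted from the separated molecules, by 3.7 kcal/mol. Staying with that reference, in electronic energy in the gas phase, the change from B3LYP-D3(BJ)/def2-SVP to M06-2X/def2-TZVP//B3LYP-D3(BJ)/def2-SVP raises the barrier, counted from the separated molecules, by 9.1 kcal/mol. A third comparison belongs here: in electronic energy in the gas phase, the change from B3LYP-D3(BJ)/def2-SVP to PBE0-D3(BJ)/def2-TZVP//B3LYP-D3(BJ)/def2-SVP raises the barrier, counted from the separated molecules, by 3.7 kcal/mol.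

The surrounding medium comes last. For the first solvent, going from the gas phase to a conductor-like polarizable continuum model of acetonitrile at B3LYP-D3(BJ)/def2-SVP, in electronic energy, moves the barrier, counted from the separated molecules, by 0.5 kcal/mol: the two values count as about the same, and going from the gas phase to the SMD (solvation model based on density) continuum model of acetonitrile at B3LYP-D3(BJ)/def2-SVP, in electronic energy, moves the barrier, counted from the separated molecules, by 0.8 kcal/mol: the two values count as about the same. For the second solvent, going from the gas phase to a conductor-like polarizable continuum model of toluene at B3LYP-D3(BJ)/def2-SVP, in electronic energy, moves the barrier, counted from the separated molecules, by 0.4 kcal/mol: the two values count as about the same, and going from the gas phase to the SMD (solvation model based on density) continuum model of toluene at B3LYP-D3(BJ)/def2-SVP, in electronic energy, moves the barrier, counted from the separated molecules, by 0.9 kcal/mol: the two values count as about the same.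

That leaves where the step leads. The step has a reaction energy of -33.9 kcal/mol between the separate, relaxed molecules of the two sides, in electronic energy at ωB97M-V/def2-TZVP//B3LYP-D3(BJ)/def2-SVP in the gas phase. The blind forecast of -27.0 kcal/mol for the reaction energy in electronic energy between the separate, relaxed molecules of the two sides at ωB97M-V/def2-TZVP//B3LYP-D3(BJ)/def2-SVP in the gas phase was 6.9 kcal/mol too high. The path shows a reaction energy of -23.9 kcal/mol between the minima at the two ends of the path, in electronic energy at ωB97M-V/def2-TZVP//B3LYP-D3(BJ)/def2-SVP in the gas phase. The structures give a reaction energy of -19.9 kcal/mol between the minima at the two ends of the path, in electronic energy at B3LYP-D3(BJ)/def2-SVP in the gas phase.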